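On seeing `c1ccc(c(C)c1C)Nc1nc(SC(C)([C:6](=O)[O-:8])C)nc(Cl)c1.[CH3:5][Br:7]>>n1c(SC(C)(C)[C:6]([O:8][CH3:5])=O)nc(cc1Cl)Nc1c(c(C)ccc1)C.[Br-:7]` the forecaster thought of a backside attack by the carboxylate oxygen O8 on the methyl carbon C5 with bromide leaving from the opposite side. The step is a displacement of halide from an alkyl halide by a carboxylate. In the substrate C6 carries O8 as part of the carboxylate, and in the bromomethane C5 carries Br7. As drawn, O8-C5 forms and C5-Br7 breaks.

The forecaster reasoned that the carboxylate would be a strong nucleophile, but that its charge, shared over two oxygens, would make it less reactive than a localised oxygen anion. Bromide was expected to be a good leaving group and a stable anion, so the step should be clearly exothermic. The forecaster argued that the attraction between charge and dipole in the bound partners would be partly given up at the transition state, so a real barrier should remain. The gem-dimethyl carbon next to the carboxylate should cost little, and the methyl carbon should be open to attack. The chloropyrimidine attached through sulfur was thought to weaken the carboxylate slightly and to nudge the barrier upward. Because the step should be exothermic, the transition state should be somewhat early. C5-Br7 should be stretched there, and O8-C5 should be long compared with its value in the product.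

The scale is gas-phase electronic energy, from the complex of both partners, unless said otherwise. The origin of energies and structures is a neural network potential, OrbMol v2. For the step drawn here the computation shows a barrier of 9.7 kcal/mol. The blind guess of 11.0 kcal/mol for the barrier proved 1.3 kcal/mol too high. One starting conformer underlies the barrier.

Next come the bonds. Charges and Wiberg bond orders are from GFN2-xTB. The two bonds that form and break stand at an O8-C5 bond order of 0.30 at the saddle point and a C5-Br7 bond order of 0.59. The carboxylate carbon shows a C6-O8 bond order of 1.39.

The distances complete the geometry. On the oxygen side the structures show an O8-C5 separation of 1.43 Å at the end of the path and an O8-C5 distance of 2.05 Å at the saddle. On that distance, the forecast of 2.05 Å for O8-C5 turned out right to the printed digit. On the bromine side the computed geometries give C5-Br7 of length 1.98 Å in the path's first minimum and a C5-Br7 distance of 2.36 Å in the transition structure. The guess of 2.35 Å for C5-Br7 ended up 0.01 Å too short. The potential stands in for ωB97M-V with def2-TZVPD.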